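What did the forecaster have to go on, and what was withheld? It had the two drawn structures, `C/[CH:7]=[C:4](/N)C[C:3](=O)[O:9]C` and `COC(C)C1(N)CC1=O`, the list of bonds that change, and the method. It had no energy, no length and no geometry of the saddle point.

The drawings themselves say this much. C3 is the ester carbon and carries the methoxy oxygen O9. C4 bears the amino group and is joined by a double bond to C7, which carries a methyl group. In the product C3-C4 is a new bond, and with the methylene carbon between these two atoms it closes a three-membered ring that keeps the ketone oxygen on C3. C7-O9 forms, and C3-O9 breaks. The methoxy group thus leaves the ester carbon and ends on the former alkene terminus. C4-C7 drops to a single bond.

How did the forecaster get from there to its guesses? The forecaster reasoned that the product, a small ring that has given up its ester group, should lie well above the reactant in energy. It reasoned that the saddle point of such a step would then look like the product. The forecaster pictured the methoxy transfer as geometrically awkward, and it expected a barrier above that of ordinary pericyclic steps. For the lengths, the forecaster argued that the ring should already be largely closed, so that the new carbon-carbon bond would be fairly short. It expected the ester carbon-oxygen bond to be considerably stretched from its starting value.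

What has to be known first? The geometry at the top of the path. There the reacting atoms C3, C4, C7 and O9 form a ring of four atoms, and the vibration that carries the molecule across it has a single imaginary frequency of 636i cm-1. The ring-closing bond comes next, and the optimised structure has C3-C4 measuring 1.70 Å at the transition state, on the way to C3-C4 measuring 1.49 Å at the product end of the path. On that distance, the blind forecast of 2.02 Å for C3-C4 at the transition state came out 0.32 Å too long.

How much has the ester bond given way? The calculation starts from C3-O9 measuring 1.35 Å at the reactant end of the path and arrives at C3-O9 measuring 1.68 Å at the transition state. The forecast of 1.92 Å for C3-O9 came out 0.24 Å too long. The oxygen is held between two carbons here, and C3-O9 at the transition state, 1.68 Å, is shorter than C7-O9, 1.82 Å.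

Lengths alone do not say how much of the change is done, and that calls for bond orders. A word on terms: by bond order is meant the Wiberg bond order in the IAO basis, by charge the IAO charge, at B3LYP-D3(BJ)/def2-SVP. Bond by bond, C3-C4 has covered 60% of the way to its product bond order at the transition state, C7-O9 has covered 52% of the way to its product bond order and C3-O9 has covered 50% of the way to its product bond order. Across the set, the three forming and breaking bonds have made 54% of their change in bond order on average. Where along the path does that place the saddle point? The blind forecast that the transition state would be late does not hold: this is a central transition state.

What remains is the height. For the convention, what follows is electronic energy at ωB97M-V/def2-TZVP on geometries from B3LYP-D3(BJ)/def2-SVP in the gas phase wherever nothing else is named, with each barrier counted from the minimum at the reactant end of the path. The product end lies at a 44.9 kcal/mol reaction energy in electronic energy between the minima at the two ends of the path at ωB97M-V/def2-TZVP//B3LYP-D3(BJ)/def2-SVP in the gas phase. The climb to the four-membered saddle point comes out as a barrier of 86.1 kcal/mol in electronic energy above the minimum at the reactant end of the path at ωB97M-V/def2-TZVP//B3LYP-D3(BJ)/def2-SVP in the gas phase. Against that figure, the blind forecast of 55.0 kcal/mol for the barrier in electronic energy above the minimum at the reactant end of the path at ωB97M-V/def2-TZVP//B3LYP-D3(BJ)/def2-SVP in the gas phase came out 31.1 kcal/mol too low.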